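`CC[N+:3](=[CH2:4])[O-:1].CS(=O)(=O)[C:9]#[N:6]`

One change: the ethyl group on N3 becomes a cyclopropyl group. A two-carbon chain gives way to a three-membered ring, and the rest of both structures stays the same. I write out the ethyl member: `CC[N+:3](=[CH2:4])[O-:1].CS(=O)(=O)[C:9]#[N:6]>>CC[N:3]1[CH2:4][N:6]=[C:9](S(C)(=O)=O)[O:1]1`. Now the cyclopropyl member: `C1CC1[N+:3](=[CH2:4])[O-:1].CS(=O)(=O)[C:9]#[N:6]>>CS(=O)(=O)[C:9]1=[N:6][CH2:4][N:3](C2CC2)[O:1]1`.

I read the atoms. On one partner, O1 carries the formal negative charge and N3 the formal positive one. C4 is a methylene end, double-bonded to N3. On the other partner, C9 and N6 are the cyano group, and C9 also bears the methylsulfonyl group. Two bonds form: C4-N6 and O1-C9. C4-N3 drops to a single bond. In the product, C9 and N6 are joined by a double bond, and the formal charges are gone. The product ring has five atoms: O1, N3, C4, N6, C9.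

Now I place the change. The group stands on N3. N3 forms no new bond, but it is the atom between C4 and O1, the two atoms of that partner that gain one. The group is next to both of them.

I have three questions. What does this swap do to the barrier? How far has each new bond come at the transition state? Where does the step end?

I need an energy now. What follows is electronic energy at ωB97M-V/def2-TZVP on geometries from B3LYP-D3(BJ)/def2-SVP in the gas phase wherever nothing else is named, with each barrier counted from the separated molecules. For this swap, from the ethyl member to the cyclopropyl member the barrier in electronic energy above the separated molecules at ωB97M-V/def2-TZVP//B3LYP-D3(BJ)/def2-SVP in the gas phase goes up by 1.1 kcal/mol, from 3.7 kcal/mol to 4.8 kcal/mol.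

Next I go to the transition states. In each member, the reacting atoms form a ring of five atoms. By bond order is meant the Wiberg bond order in the IAO basis, at B3LYP-D3(BJ)/def2-SVP. C4 is bonded directly to N3. My next bond is C4-N6. How far has it come in each member? O1 also sits on N3. Then I ask the same of O1-C9. And how evenly do the two bonds change? The two members are about the same in the mean share of their change in bond order that the two forming bonds have made, the share of its change in bond order that C4-N6 has made, the share of its change in bond order that O1-C9 has made and the synchronicity, all at the transition state.

Now the end of the step. I compare the two products, each with its group on N3 of the same ring. The reaction energy in electronic energy between the separate, relaxed molecules of the two sides at ωB97M-V/def2-TZVP//B3LYP-D3(BJ)/def2-SVP in the gas phase for the ethyl member, -34.2 kcal/mol, and that for the cyclopropyl member, -35.0 kcal/mol, are about the same.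

I return to the barrier once more, now from the method that produced the geometries. The barrier in electronic energy above the separated molecules at B3LYP-D3(BJ)/def2-SVP in the gas phase for the cyclopropyl member, -0.7 kcal/mol, is higher than that for the ethyl member, -2.2 kcal/mol.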